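The bonds that have to break in `CC(C)[C:2]1=[CH:4][CH2:7][S:6](=O)(=O)[CH2:8][CH:5]=[CH:9]1>>CC(C)/[C:2]([CH:4]=[CH2:7])=[CH:9]/[CH:5]=[CH2:8].O=[S:6]=O` are C7-S6 and C8-S6, the two links between sulfur and carbon. The step drawn here, read from left to right, is a cheletropic loss of sulfur dioxide from a 2,7-dihydrothiepine 1,1-dioxide to a hexa-1,3,5-triene whose middle double bond is cis along the chain. The reactant is a seven-membered ring of six carbons and one sulfur, and S6 carries two oxygens. On either side of S6 stands a methylene carbon, C7 and C8, each bearing two hydrogens. C7 is joined to C4 and C8 to C5, and the two ring double bonds lie between C4 and C2 and between C5 and C9. C2 bears the isopropyl group and no hydrogen, and C4, C5 and C9 each bear one hydrogen. With both links to S6 gone, the ring is open and S6 leaves with its two oxygens as sulfur dioxide, a molecule of its own. C7-C4, C2-C9 and C5-C8 each rise to a double bond, and C4-C2 and C9-C5 each drop to a single bond. C7 and C8 are now the methylene ends of the open chain. On geometries from B3LYP-D3(BJ)/def2-SVP throughout: electronic energies in the gas phase, with barriers from the reactant at its lowest located minimum. The barrier of this step: 21.4 kcal/mol at B3LYP-D3(BJ)/def2-SVP; 38.5 kcal/mol at ωB97M-V/def2-TZVP; the move, +17.1 kcal/mol. Its class, 109 steps computed alike, has a median of +16.9 kcal/mol for that change, with eight of ten from +16.1 kcal/mol to +17.3 kcal/mol: this step lies inside that span. Take the barrier at B3LYP-D3(BJ)/def2-SVP of a next step computed alike and add the median of its class; the barrier at ωB97M-V/def2-TZVP should lie within 0.8 kcal/mol of that: in the class itself that held for eight of ten or more of the steps. If nothing is added, this step's barrier at B3LYP-D3(BJ)/def2-SVP is 17.1 kcal/mol off the one at ωB97M-V/def2-TZVP; the sum with the median, 38.3 kcal/mol, is 0.2 kcal/mol off, within the allowance. This step belongs to the 109 steps counted.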